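Two bonds have to be made in `O=[C:9]=[CH2:2].CS[C:5]#[CH:3]>>CS[C:5]1=[CH:3][CH2:2][C:9]1=O`: C2-C3 and C9-C5. Read the drawing with me. C2 is the methylene end of the ketene, and C9 is the carbon that carries the oxygen. C3 is the alkyne carbon with the hydrogen, and C5 is the alkyne carbon with the methylsulfanyl group. C2-C9, drawn double on the left, drops to a single bond. C5-C3, drawn triple on the left, stands double on the right. The product carries a ring of four carbons.

As drawn, from left to right, this step is a [2+2] cycloaddition of a ketene with an alkyne to a cyclobutenone.

So how high is the barrier of this step? And when you quote that barrier, which number do you mean? One saddle point can carry several numbers, all of them correct, and you have to say which kind of energy, which zero and which level stand behind yours. Let us fix a convention: unless something else is named, barriers are counted from the complex of the two partners and given in electronic energy, in the gas phase, at ωB97M-V/def2-TZVP//B3LYP-D3(BJ)/def2-SVP. In that convention the calculation gives a barrier of 31.9 kcal/mol in electronic energy above the complex of the two partners at ωB97M-V/def2-TZVP//B3LYP-D3(BJ)/def2-SVP in the gas phase.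

Now walk through the kinds of energy, one at a time. What happens when you include zero-point energy? The saddle point then has a barrier of 32.8 kcal/mol in electronic energy with zero-point energy above the complex of the two partners at ωB97M-V/def2-TZVP//B3LYP-D3(BJ)/def2-SVP in the gas phase. And enthalpy? Here the step shows a barrier of 31.4 kcal/mol in enthalpy above the complex of the two partners at ωB97M-V/def2-TZVP//B3LYP-D3(BJ)/def2-SVP in the gas phase. With every vibration treated as harmonic, the calculation arrives at a barrier of 35.9 kcal/mol in free energy (harmonic, 1 atm) above the complex of the two partners at ωB97M-V/def2-TZVP//B3LYP-D3(BJ)/def2-SVP in the gas phase. Change the standard state and look again: you get a barrier of 35.9 kcal/mol in free energy (harmonic, 1 M) above the complex of the two partners at ωB97M-V/def2-TZVP//B3LYP-D3(BJ)/def2-SVP in the gas phase.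

What about the soft vibrations? The treatment of low modes after Grimme gives each vibration an entropy between that of a harmonic oscillator and that of a free rotor, the softer the vibration the closer to the rotor, while zero-point energy and enthalpy stay harmonic. With that treatment the step has a barrier of 34.7 kcal/mol in free energy (low modes after Grimme, 1 atm) above the complex of the two partners at ωB97M-V/def2-TZVP//B3LYP-D3(BJ)/def2-SVP in the gas phase. Under the other standard state you get a barrier of 34.7 kcal/mol in free energy (low modes after Grimme, 1 M) above the complex of the two partners at ωB97M-V/def2-TZVP//B3LYP-D3(BJ)/def2-SVP in the gas phase.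

Now keep every geometry as it is and change only the level. What does each one give? The barrier in electronic energy above the complex of the two partners in the gas phase, always with the saddle point and the minima on both sides as optimised at B3LYP-D3(BJ)/def2-SVP, comes to 26.8 kcal/mol at B3LYP-D3(BJ)/def2-SVP, 30.3 kcal/mol at M06-2X/6-31G(d), 33.0 kcal/mol at M06-2X/def2-TZVP, 30.2 kcal/mol at ωB97X-D/def2-SVP and 31.9 kcal/mol at ωB97M-V/def2-TZVP. And how far does each stand from the geometry's own level? Going from B3LYP-D3(BJ)/def2-SVP to M06-2X/6-31G(d)//B3LYP-D3(BJ)/def2-SVP, in electronic energy in the gas phase, raises the barrier, counted from the complex of the two partners, by 3.5 kcal/mol. Next, going from B3LYP-D3(BJ)/def2-SVP to M06-2X/def2-TZVP//B3LYP-D3(BJ)/def2-SVP, in electronic energy in the gas phase, raises the barrier, counted from the complex of the two partners, by 6.2 kcal/mol. Then, going from B3LYP-D3(BJ)/def2-SVP to ωB97X-D/def2-SVP//B3LYP-D3(BJ)/def2-SVP, in electronic energy in the gas phase, raises the barrier, counted from the complex of the two partners, by 3.4 kcal/mol.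

Where does the step lead, once the ring is closed? The step has a reaction energy that comes to -40.0 kcal/mol in electronic energy between the minima at the two ends of the path at B3LYP-D3(BJ)/def2-SVP in the gas phase. It also has a reaction energy that comes to -36.9 kcal/mol in electronic energy between the minima at the two ends of the path at ωB97M-V/def2-TZVP//B3LYP-D3(BJ)/def2-SVP in the gas phase.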